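The chloro member: `Clc1ccc([C:7]#[N+:3][S-:5])cc1.Cl[C:8]#[CH:6]>>Clc1ccc(-[c:7]2[n:3][s:5][cH:6][c:8]2Cl)cc1`

The methyl member: `Clc1ccc([C:7]#[N+:3][S-:5])cc1.C[C:8]#[CH:6]>>C[c:8]1[c:7](-c2ccc(Cl)cc2)[n:3][s:5][cH:6]1`

Each of the two reactions drawn here, read from left to right, is a 1,3-dipolar cycloaddition of a nitrile sulfide to an alkyne.

What stays the same in both: the nitrile sulfide, a benzene ring with a chlorine para to the carbon C7, and on that ring the chain of C7, N3 and S5, drawn with a triple bond C7-N3, a formal plus charge on N3 and a formal minus charge on S5. The other partner in each reaction is a terminal alkyne with the triple bond C8-C6 and a hydrogen on C6. Two new bonds form in each reaction, C7-C8 and S5-C6, and these close the ring. Nothing is drawn as breaking; C7-N3 and C8-C6, triple as drawn in the reactants, end up as bonds of the new ring. The one group that is changed sits on C8: a chlorine in the chloro member, a methyl group in the methyl member. C8 is itself a reacting atom, one end of the new bond C7-C8. Each product is an isothiazole, a five-membered ring running C7, N3, S5, C6, C8, with the chlorophenyl ring on C7 and a hydrogen on C6. C8 of that ring carries the chlorine in the chloro member's product and the methyl group in the methyl member's.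

A barrier means, for both members, the height above the separated molecules; every barrier below is an electronic energy at B3LYP-D3(BJ)/def2-SVP; one set of geometries, from the gas phase, serves both media; which barrier is the lower is said only for gaps over 1.0 kcal/mol. In the gas phase one finds a barrier of 8.4 kcal/mol for the chloro member and of 9.9 kcal/mol for the methyl member: the chloro member has the lower barrier, by 1.5 kcal/mol. In a conductor-like polarizable continuum model of toluene, the chloro member has a barrier of 9.6 kcal/mol and the methyl member one of 11.2 kcal/mol; the chloro member's is the lower by 1.6 kcal/mol. Set against the gas phase, the conductor-like model of toluene moves the chloro member's barrier by +1.2 kcal/mol and the methyl member's by +1.3 kcal/mol; with its sign, as the methyl member's barrier less the chloro member's, the gap reads +1.5 kcal/mol and then +1.6 kcal/mol: a move of 0.1 kcal/mol. For the 343 pairs counted in this class, which 273 reactions make up, a single barrier moves by a median of 1.2 kcal/mol, the gap of a pair by a median of 0.1 kcal/mol, signs left aside; eight of ten gaps stay within 0.3 kcal/mol; of the 116 pairs whose gap is called in the gas phase, the order in the conductor-like model of toluene is the same in 105, the reverse in none and too close to call in 11; the count takes in this pair too. For a further pair of this class, the gap in the gas phase stands for the gap in the conductor-like model of toluene, give or take 0.3 kcal/mol in eight cases of ten; the barriers themselves move at least twice as far: 1.2 kcal/mol in the median against 0.1 kcal/mol; these numbers are on the change of medium alone, not on how true the continuum model is. This pair's own move of the gap, 0.1 kcal/mol, lies within the 0.3 kcal/mol that covers eight cases of ten; the chloro member has the lower barrier in the gas phase and in the conductor-like model of toluene alike: the order holds.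

How often such an estimate holds was counted on some computed cases of the class; for further cases it may hold less often.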